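In `c1cncc([C:8](=[O:1])[SiH3:6])c1>>c1cncc([C:8][O:1][SiH3:6])c1`, Si6-O1 has to be made and Si6-C8 has to be broken. As drawn, from left to right, this step is a 1,2-shift of silicon from carbon to oxygen in an acylsilane.

What is the reactant? It is a single neutral molecule built on a pyridine ring, six ring atoms with one nitrogen among them. The ring carries one substituent, attached through C8. The ring carbon that bears C8 is separated from the ring nitrogen by one further ring carbon.

What sits at the reacting atoms? C8 is the carbonyl carbon and has three neighbours: that ring carbon, O1 through a double bond, and Si6 through a single bond. O1 has C8 as its sole neighbour. Si6 has four neighbours: C8 and three hydrogens.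

Which parts stay as they are? The three hydrogens remain on Si6, and the pyridine ring remains attached to C8. No hydrogen changes its place, no ring opens and no new ring appears. Neither structure carries a formal charge, and both contain the same atoms, so the product is an isomer of the reactant.

Which link survives, and in what form? C8 and O1 stay bonded to each other in both structures, and this is the bond that changes its order while it remains in place.

What is new in the product? Si6-O1 is the new bond, so O1 now bears both C8 and Si6, and C8-O1 drops to a single bond. C8 is left with two neighbours, the ring carbon and O1.

Gas phase, electronic energies, barriers from the reactant at its lowest located minimum; the geometries come from B3LYP-D3(BJ)/def2-SVP. From B3LYP-D3(BJ)/def2-SVP to B3LYP-D3(BJ)/def2-TZVP this step's barrier goes from 36.0 kcal/mol to 32.4 kcal/mol: by -3.6 kcal/mol. That move has a median of -3.6 kcal/mol in its class (81 steps computed alike) and runs from -4.1 kcal/mol to -3.2 kcal/mol in eight of ten: this step lies inside that span. A next step of this class computed alike: its barrier at B3LYP-D3(BJ)/def2-SVP plus the class's median, give or take 0.5 kcal/mol, is what to expect at B3LYP-D3(BJ)/def2-TZVP: it held in eight of ten or more of these steps. For this step too the sum came within the allowance: 32.4 kcal/mol, 0.0 kcal/mol from its barrier at B3LYP-D3(BJ)/def2-TZVP; taken as it is, the barrier at B3LYP-D3(BJ)/def2-SVP misses that at B3LYP-D3(BJ)/def2-TZVP by 3.6 kcal/mol; this step is one of the 81 steps counted.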